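Two bonds have to be made in `C/[N:3]=[N+:1](\C)[N-:6]C(=O)C(F)(F)F.C=CC[CH:7]=[CH2:8]>>C=CC[C@@H:7]1[N:3](C)[N:1](C)[N:6](C(=O)C(F)(F)F)[CH2:8]1`: N3-C7 and N6-C8. None has to be broken outright. N3-N1, drawn double, drops to a single bond, and C7-C8, also drawn double, drops to a single bond. The step drawn here, read from left to right, is a 1,3-dipolar cycloaddition of an azimine to an alkene.

What does the azimine `C/[N:3]=[N+:1](\C)[N-:6]C(=O)C(F)(F)F` bring to the reacting atoms? It is a chain of three nitrogens. N3 carries a methyl group and is joined to N1 by the double bond. N1, the middle atom of the chain, carries a methyl group of its own and a formal positive charge, and a single bond links it to N6. N6 carries the formal negative charge and a trifluoroacetyl group: the carbonyl carbon of that group is bonded to N6 and bears a trifluoromethyl group.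

What does the diene `C=CC[CH:7]=[CH2:8]` bring? Its chain has five carbons, and C7 and C8 are the two atoms of one double bond. C8 is a methylene end with two hydrogens. C7 carries one hydrogen and an allyl group, and the double bond of that allyl group stands unchanged in the product as drawn.

Which atoms meet? N3, the end of the azimine with the methyl group, bonds to C7, the carbon with the allyl group. N6, the end with the trifluoroacetyl group, bonds to C8, the methylene end.

What is new in the product `C=CC[C@H:7]1[CH2:8][N:6](C(=O)C(F)(F)F)[N:1](C)[N:3]1C`? It holds a five-membered ring of C7, N3, N1, N6 and C8: three nitrogens in a row and two carbons. N1 and N6 bear no formal charge in this ring. C7 is a stereocentre as drawn.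

Both barriers are electronic energies in the gas phase, counted from the separated molecules, on geometries from B3LYP-D3(BJ)/def2-SVP. The transition state computed for this step is the endo one. +7.5 kcal/mol: by so much this step's barrier moves from B3LYP-D3(BJ)/def2-SVP, 5.3 kcal/mol, to B3LYP-D3(BJ)/def2-TZVP, 12.8 kcal/mol. Among the 154 steps of its class computed alike the median move is +6.4 kcal/mol; between +4.5 kcal/mol and +7.8 kcal/mol lie eight of ten: this step lies inside that span. What to allow for on a next step of this class computed alike: 1.9 kcal/mol around the barrier at B3LYP-D3(BJ)/def2-SVP with the class's median added, as in eight of ten or more of these steps. This step's own sum, 11.7 kcal/mol, misses its barrier at B3LYP-D3(BJ)/def2-TZVP by 1.1 kcal/mol: within the allowance.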